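The question is what barrier the calculation gives for the step `[CH3:9][OH:3].CC(C)OC[C:7](C)=[O:2]>>[CH2:9]=[O:3].CC(C)OC[C@H:7](C)[OH:2]`, and what to allow for on a next step of its class.

On the left stand two molecules. Methanol, `[CH3:9][OH:3]`, has C9 as its one carbon; C9 bears the hydroxyl oxygen O3 and three hydrogens, among them H9, and O3 bears H3. The ketone `C[C:7](=[O:2])COC(C)C` has its carbonyl carbon C7 double-bonded to O2. The remaining two groups on C7 are a methyl group and a methylene group, and that methylene group is joined through an ether oxygen to an isopropyl group.

As drawn, from left to right, this step is an uncatalysed transfer of two hydrogens from an alcohol to a carbonyl group.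

Methanol is the alcohol here, and the ketone holds the carbonyl group. Two bonds break, H9-C9 and O3-H3. Two bonds form, H9-C7 and H3-O2. H9 thus passes from carbon to carbon, and H3 passes from oxygen to oxygen. C9-O3 rises to a double bond, and C7-O2 drops to a single bond. The methyl group, the ether oxygen and the isopropyl group hold no bond that changes, and the two remaining hydrogens stay on C9.

Two molecules stand on the right. One is formaldehyde, `[CH2:9]=[O:3]`. The other is the secondary alcohol `CC(C)OC[C@H:7](C)[OH:2]`, in which C7 bears the new hydrogen (the former H9) and the new hydroxyl group of O2 and the former H3 beside its methyl and methylene groups. These four different groups make C7 a stereocentre, and the product is drawn as one enantiomer.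

Barriers from the separated molecules, in electronic energy, in the gas phase, on geometries optimised at B3LYP-D3(BJ)/def2-SVP. From M06-2X/def2-TZVP to ωB97M-V/def2-TZVP this step's barrier goes from 29.9 kcal/mol to 31.2 kcal/mol: by +1.3 kcal/mol. The 92 steps of its class computed alike show +1.3 kcal/mol in the median for that change, eight of ten between +0.9 kcal/mol and +1.6 kcal/mol: this step lies inside that span. Add the class's median to a barrier at M06-2X/def2-TZVP: in eight of ten or more of these steps the sum lay within 0.4 kcal/mol of the barrier at ωB97M-V/def2-TZVP; on a next step of the class allow for as much. For this step too the sum came within the allowance: 31.2 kcal/mol, 0.0 kcal/mol from its barrier at ωB97M-V/def2-TZVP; taken as it is, the barrier at M06-2X/def2-TZVP misses that at ωB97M-V/def2-TZVP by 1.3 kcal/mol; this step is itself among the 92 steps counted.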